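On seeing `CC(OC(=O)/[CH:8]=[CH:4]/c1cc(F)c2O[C@@H]([C@H](c2c1)C(=O)OC(C)(C)C)c1cc(F)c(cc1)O)(C)C.[cH:3]1[cH:7][cH:2]o[cH:5]1>>CC(OC([C@@H]1[C@@H](c2ccc(O)c(c2)F)Oc2c1cc(cc2F)[C@H:4]1[C@@H:8]([C@@H:5]2[CH:3]=[CH:7][C@H:2]1O2)C(OC(C)(C)C)=O)=O)(C)C`, the forecaster reasoned that the furan would act as the four-carbon partner and that C2 and C5 would bond to the alkene carbons C4 and C8 in a single transition state. The forecaster was shown the structures, the changing bonds, the method and the questions, but no number.

The drawn structures give the frame. In the substrate, C4 bears the fluorinated benzene ring and C8 bears a tert-butyl ester group. In the furan, C2 and C5 are the two carbons bonded to the ring oxygen, while C7 and C3 lie between them. In the product, C4-C2 and C8-C5 are new bonds and the furan oxygen bridges C2 and C5. C8-C4, C2-C7 and C3-C5 drop to single bonds, and C7-C3 turns into a double bond. The reaction is a Diels-Alder reaction.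

The forecaster reasoned that the furan would be a poor diene because it would give up its aromatic stabilisation on reaction. It judged that the alkene would be only moderately activated, with a single ester group and two substituents. The forecaster argued that the conjugation of the aryl group with the double bond would be lost on reaction. It thought that the dihydrobenzofuran ring would further weaken the electrophilicity of the alkene.

For the geometry, the forecaster expected two new bonds of unequal length. It reasoned that the ester group would polarise the alkene and make C4 the electrophilic end. Electron density flowing from the furan should then favour attack of C2 on C4, with negative charge building on C8. The forecaster concluded that C4-C2 would be the more advanced bond and C8-C5 the longer one. It expected the aryl group to oppose this somewhat, so the asynchrony should be moderate.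

Behind both geometries and energies stands OrbMol v2 (a neural network potential). The potential imitates ωB97M-V with def2-TZVPD. Energies and geometries both include a correction from a small network taught on like steps at the potential's target DFT level. The scale is gas-phase electronic energy, from the partners' complex.

For this step the computation gives an activation barrier of 25.8 kcal/mol. The blind guess of 27.0 kcal/mol for the barrier ended up 1.2 kcal/mol too high. The energy balance between the two sides of the step is a -6.0 kcal/mol reaction energy between the two end minima. A single arrangement and conformer of the partners was followed, and a lower one may exist.

The saddle point itself comes next, and GFN2-xTB gave the Wiberg bond orders and the charges. The two new bonds stand at a C4-C2 bond order of 0.40 in the transition state and a C8-C5 bond order of 0.36. The former alkene bond shows a C8-C4 bond order of 1.38. Within the furan ring the computed values are a C2-C7 bond order of 1.29, a C7-C3 bond order of 1.57 and a C3-C5 bond order of 1.29.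

The distances complete the picture. The computed saddle point shows C4-C2 measuring 2.07 Å. The guess of 2.08 Å for C4-C2 turned out 0.01 Å too long. The product has C4-C2 at 1.56 Å at the path's product end, and likewise C8-C5 measuring 1.56 Å in the path's last minimum. Back at the transition state, the second new bond has a C8-C5 distance of 2.13 Å in the transition state. The forecast of 2.32 Å for C8-C5 turned out 0.19 Å too long. The carbonyl group on the alkene lies under the diene (endo), and the other approach is not told here.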